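`C[C:2]1=[C:1](c2ncco2)[CH2:3][C:5](=[O:7])[CH2:6]1`

Each reactant has a double bond between C1 and C2, and C2 bears a methyl group. C1 bears the group that varies: oxazol-2-yl in `C[C:2]1=[C:1](c2ncco2)[CH2:3][C:5](=[O:7])[CH2:6]1`, tert-butyl in `C[C:2]1=[C:1](C(C)(C)C)[CH2:3][C:5](=[O:7])[CH2:6]1`. Both molecules are five-membered rings with one carbonyl group. C3 stands on C1 and C6 on C2, and the carbonyl carbon C5, with its oxygen O7, links these two methylene carbons.

The step in the oxazol-2-yl member is `C[C:2]1=[C:1](c2ncco2)[CH2:3][C:5](=[O:7])[CH2:6]1>>C[C:2]([C:1](c1ncco1)=[CH2:3])=[CH2:6].[C-:5]#[O+:7]`. C3-C5 and C6-C5 break, C3-C1 and C2-C6 rise to double bonds, C1-C2 drops to a single bond, C5-O7 rises to a triple bond, and C5 leaves with O7 as carbon monoxide. The same bonds change in the tert-butyl member. So the change sits on C1, itself a reacting atom, directly bonded to C3 and C2.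

What should such a group do to the barrier? The forecaster reasoned that the flat oxazol-2-yl ring could conjugate with the C1-C2 double bond. The forecaster argued that this ring should stabilise the pi density spreading over C3, C1, C2 and C6 in the transition state more than the isolated double bond of the reactant. The tert-butyl group would have no such conjugation to offer, and it should slightly hinder the outward motion of C3. The forecaster concluded that the oxazol-2-yl member would have the lower barrier by a small margin.

The level is ωB97M-V/def2-TZVP//B3LYP-D3(BJ)/def2-SVP in the gas phase and the energies are given in electronic energy, unless something else is named; a barrier is counted from the reactant at its lowest located minimum. The blind forecast that the oxazol-2-yl member would have the lower barrier holds: the barrier in electronic energy above the reactant at its lowest located minimum at ωB97M-V/def2-TZVP//B3LYP-D3(BJ)/def2-SVP in the gas phase for the tert-butyl member, 60.3 kcal/mol, is higher than that for the oxazol-2-yl member, 58.6 kcal/mol. On the size of the gap, the blind forecast of 2.0 kcal/mol for the gap by which the oxazol-2-yl member would lie below the other, both barriers taken in electronic energy above the reactant at its lowest located minimum at ωB97M-V/def2-TZVP//B3LYP-D3(BJ)/def2-SVP in the gas phase, came out 0.3 kcal/mol too large, which counts as a hit. Going from the oxazol-2-yl member to the tert-butyl member, the barrier in electronic energy above the reactant at its lowest located minimum at ωB97M-V/def2-TZVP//B3LYP-D3(BJ)/def2-SVP in the gas phase of the tert-butyl member lies 1.7 kcal/mol above that of the oxazol-2-yl member.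

Now the transition state of each member. The group on C1 stands one bond from C3, and the bond to ask about next is C3-C5. C3-C5 at the transition state of the tert-butyl member, 2.10 Å, is longer than that bond at the transition state of the oxazol-2-yl member, 2.04 Å. C6 is bonded to C2, the carbon with the methyl group, and the other breaking bond, C6-C5, starts there. C6-C5 at the transition state of the oxazol-2-yl member, 2.24 Å, is longer than that bond at the transition state of the tert-butyl member, 2.13 Å. Bond by bond within one structure, C3-C5 at the transition state of the oxazol-2-yl member, 2.04 Å, is shorter than C6-C5, 2.24 Å, and C3-C5 at the transition state of the tert-butyl member, 2.10 Å, and C6-C5, 2.13 Å, are about the same.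

Bond orders come next, and the bond orders are of Wiberg's kind, in the IAO basis, at B3LYP-D3(BJ)/def2-SVP. How far have the two breaking bonds come in each member? The mean share of their change in bond order that the two breaking bonds have made at the transition state of the oxazol-2-yl member, 60%, and that at the transition state of the tert-butyl member, 58%, are about the same. And how evenly do they change? At the transition state of the tert-butyl member, C6-C5 and C3-C5 are about equally far along, and the synchronicity at the transition state of the tert-butyl member, 0.99, is larger than that at the transition state of the oxazol-2-yl member, 0.89. On the path as a whole, the transition state is central in both members.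

The oxazol-2-yl member ends at `C=C(C)C(=C)c1ncco1`, the tert-butyl member at `C=C(C)C(=C)C(C)(C)C`, each with carbon monoxide. For the energy of the whole step, the reaction energy in electronic energy between the separate, relaxed molecules of the two sides at ωB97M-V/def2-TZVP//B3LYP-D3(BJ)/def2-SVP in the gas phase for the tert-butyl member, 26.6 kcal/mol, is lower than that for the oxazol-2-yl member, 29.1 kcal/mol.

And the C3-C5 distance at the transition state, does it go along with the barrier here?

In this pair the lower barrier in electronic energy above the reactant at its lowest located minimum at ωB97M-V/def2-TZVP//B3LYP-D3(BJ)/def2-SVP in the gas phase goes with the shorter C3-C5 distance at the transition state.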